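Two groups stand at the ends of the chain in the ether `C/[CH:9]=[CH:5]/[CH2:2][O:6]/[CH:3]=[CH:7]/C1CC1`: a methyl group on C9 and a cyclopropyl group on C7. Each of these two carbons belongs to a carbon-carbon double bond, C9 to the one with C5 and C7 to the one with C3, and both double bonds are drawn trans. Between them lies the ether link: C5 is bonded to the methylene carbon C2, C2 to O6, and O6 to C3, which bears one hydrogen. Read along the bonds, C9, C5, C2, O6, C3 and C7 make an open chain of six atoms with a double bond at each end, and the two terminal carbons, C7 and C9, each carry one hydrogen besides their substituent.

The product is `C[C@@H:9]([CH:5]=[CH2:2])[C@@H:7](C1CC1)[CH:3]=[O:6]`. Set atom by atom against the ether, it gives the bond changes. C7 and C9 are now joined, so C7-C9 forms, and O6 has parted from C2, so O6-C2 breaks. C3 has become the carbon of an aldehyde group: C3-O6 rises to a double bond and C7-C3 drops to a single bond. On the other side, C2-C5 rises to a double bond and C5-C9 drops to a single bond, which leaves a vinyl group on C9. The cyclopropyl ring keeps its three carbons and stays attached to C7. As drawn, C7 and C9 are both stereocentres: C7 bears the cyclopropyl group and the aldehyde carbon C3, while C9 bears the methyl group and the vinyl group. All of this happens in the same step, and at the saddle point the reacting atoms form a ring of six atoms, a chair.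

Each number in a solvent rests on single points at the gas-phase geometries, in electronic energy at B3LYP-D3(BJ)/def2-SVP, and is set against the gas phase; the barrier is counted from the minimum at the reactant end of the path; up to 0.5 kcal/mol counts as about the same. For this saddle point the calculation finds a barrier of 25.0 kcal/mol in the gas phase. With the conductor-like model, acetonitrile lowers the barrier by 1.1 kcal/mol; toluene lowers it by 0.6 kcal/mol. With SMD, acetonitrile lowers the barrier by 0.1 kcal/mol; toluene raises it by 0.2 kcal/mol: both count as about the same as in the gas phase. Between the conductor-like model and SMD the barrier differs most for acetonitrile: by 1.0 kcal/mol, SMD's being the higher. The charges are IAO charges. The labelled atoms are the six of the chain as drawn, C9, C5, C2, O6, C3 and C7: at them C7-C9 forms, O6-C2 breaks, C3-O6 and C2-C5 rise to double bonds, and C7-C3 and C5-C9 drop to single bonds. The labelled atoms bear 0.23 e more charge, whatever its sign, at the transition state than at the reactant end of the path. In every 100 steps computed alike whose labelled atoms bear over 0.10 e more charge, signs aside, at the transition state, acetonitrile in the conductor-like model lowers the barrier in 64, raises it in 16 and leaves it about the same in 20: this step belongs to the 64 with the lower barrier; in SMD acetonitrile leaves this step's barrier about the same.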